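Exam question: how high is the barrier of the step drawn here, and how far does that number differ from level to level?

In `C[C@@H:6]1[CH:2]=[C:3](Oc2ccccc2)[CH2:7][S:8]1(=O)=O>>C/[CH:6]=[CH:2]/[C:3](Oc1ccccc1)=[CH2:7].O=[S:8]=O`, the bonds that must break are C6-S8 and C7-S8, and the drawing has none that forms. As drawn, from left to right, this step is a cheletropic loss of sulfur dioxide from a 3-sulfolene to a diene. S8 leaves the five-membered ring with its two oxygens, as sulfur dioxide. C6 carries the methyl group, C7 is the methylene carbon of the ring, and the phenoxy group stays on C3. In the carbon chain that remains, C6-C2 rises to a double bond, C3-C7 rises to a double bond, and C2-C3 drops to a single bond.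

What does it cost to reach the saddle point of this change, and where do the separated products lie against the reactant? The saddle point and the minima on both sides were optimised at B3LYP-D3(BJ)/def2-SVP, and each further level is a single point on those geometries. What follows is electronic energy at B3LYP-D3(BJ)/def2-SVP in the gas phase wherever nothing else is named, with each barrier counted from the reactant at its lowest located minimum. The calculation finds a barrier in electronic energy above the reactant at its lowest located minimum at B3LYP-D3(BJ)/def2-SVP in the gas phase that comes to 17.1 kcal/mol. For the whole step it has a reaction energy of 7.7 kcal/mol in electronic energy between the separate, relaxed molecules of the two sides at B3LYP-D3(BJ)/def2-SVP in the gas phase.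

What part does the dispersion term play in the barrier? At B3LYP-D3(BJ)/def2-SVP, in electronic energy, the D3(BJ) dispersion term moves the barrier, counted from the reactant at its lowest located minimum, by 0.6 kcal/mol, which counts as about the same.

The remaining levels go one functional after another and, within a functional, one basis set after another. The next pair carries no dispersion term. The computed step has a barrier in electronic energy above the reactant at its lowest located minimum at B3LYP/def2-SVP//B3LYP-D3(BJ)/def2-SVP in the gas phase that comes to 16.5 kcal/mol. Beside it stands a reaction energy of -1.3 kcal/mol in electronic energy between the separate, relaxed molecules of the two sides at B3LYP/def2-SVP//B3LYP-D3(BJ)/def2-SVP in the gas phase. The other member of the pair assigns the step a barrier in electronic energy above the reactant at its lowest located minimum at B3LYP/6-31G(d)//B3LYP-D3(BJ)/def2-SVP in the gas phase that comes to 18.1 kcal/mol. With it comes a reaction energy of 1.6 kcal/mol in electronic energy between the separate, relaxed molecules of the two sides at B3LYP/6-31G(d)//B3LYP-D3(BJ)/def2-SVP in the gas phase.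

A second functional enters with two basis sets. On the first of them the step meets a barrier in electronic energy above the reactant at its lowest located minimum at M06-2X/6-311+G(d,p)//B3LYP-D3(BJ)/def2-SVP in the gas phase that comes to 25.2 kcal/mol. The products then stand at a reaction energy of 12.3 kcal/mol in electronic energy between the separate, relaxed molecules of the two sides at M06-2X/6-311+G(d,p)//B3LYP-D3(BJ)/def2-SVP in the gas phase. Going from B3LYP-D3(BJ)/def2-SVP to M06-2X/6-311+G(d,p)//B3LYP-D3(BJ)/def2-SVP, in electronic energy in the gas phase, raises the barrier, counted from the reactant at its lowest located minimum, by 8.1 kcal/mol. On the second basis set the step meets a barrier in electronic energy above the reactant at its lowest located minimum at M06-2X/def2-TZVP//B3LYP-D3(BJ)/def2-SVP in the gas phase that comes to 28.8 kcal/mol. The products there stand at a reaction energy of 14.9 kcal/mol in electronic energy between the separate, relaxed molecules of the two sides at M06-2X/def2-TZVP//B3LYP-D3(BJ)/def2-SVP in the gas phase. Going from B3LYP-D3(BJ)/def2-SVP to M06-2X/def2-TZVP//B3LYP-D3(BJ)/def2-SVP, in electronic energy in the gas phase, raises the barrier, counted from the reactant at its lowest located minimum, by 11.7 kcal/mol.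

One level is left, a third functional. The step has a barrier in electronic energy above the reactant at its lowest located minimum at ωB97X-D/def2-SVP//B3LYP-D3(BJ)/def2-SVP in the gas phase that comes to 25.4 kcal/mol. Its products come with a reaction energy of 11.4 kcal/mol in electronic energy between the separate, relaxed molecules of the two sides at ωB97X-D/def2-SVP//B3LYP-D3(BJ)/def2-SVP in the gas phase. Going from B3LYP-D3(BJ)/def2-SVP to ωB97X-D/def2-SVP//B3LYP-D3(BJ)/def2-SVP, in electronic energy in the gas phase, raises the barrier, counted from the reactant at its lowest located minimum, by 8.3 kcal/mol.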